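What does the step `C[C:3]1=[CH:4][C:7]2(C)C(=O)C[C:5]12N>>C[C:3]1=[C:5](N)CC(=O)[C:7](C)=[CH:4]1` do to its bonds, and where does its barrier stand among the steps of its class? A class means here the same pattern of bonds that form, break or change their order, between the same elements; its members are steps of two public data sets, computed anew.

The bond that has to be broken is C5-C7, and no new bond between separate atoms has to be made. C5-C7 is lost, C5-C3 rises to a double bond, C7-C4 rises to a double bond, and C3-C4 drops to a single bond. All four of these bonds run between carbon atoms, and all four are drawn in the reactant.

The reactant is a bicyclic ketone built from two four-membered rings that share C5-C7. One ring holds C3, C4, C5 and C7 and carries the double bond C3-C4. The other ring holds C5, C7, a carbonyl carbon and a methylene carbon; the carbonyl carbon is bonded to C7, and the methylene carbon is bonded to C5. C3 bears a methyl group and C4 bears a hydrogen. C5 bears an amino group, and C7 bears another methyl group.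

The product has one six-membered carbon ring in place of the two four-membered rings, and this ring is a ketone with two carbon-carbon double bonds. The amino group on C5 now stands on the double bond C5-C3, and the methyl group on C7 stands on the double bond C7-C4, with C7 bonded to the carbonyl carbon.

Both barriers are electronic energies in the gas phase, counted from the minimum at the reactant end of the path, on geometries from B3LYP-D3(BJ)/def2-SVP. 15.2 kcal/mol at M06-2X/def2-TZVP, 17.1 kcal/mol at ωB97M-V/def2-TZVP: this step's barrier moves by +1.9 kcal/mol between the two. The class's own record, 40 steps computed alike: a median move of +0.7 kcal/mol, eight of ten from 0.0 kcal/mol to +1.0 kcal/mol: this step lies over the upper end of that span. Add the class's median to a barrier at M06-2X/def2-TZVP: in eight of ten or more of these steps the sum lay within 0.7 kcal/mol of the barrier at ωB97M-V/def2-TZVP; on a next step of the class allow for as much. On this step itself 15.2 kcal/mol with the median added gives 15.9 kcal/mol, 1.2 kcal/mol from the 17.1 kcal/mol at ωB97M-V/def2-TZVP: outside that allowance; without the median added the miss is 1.9 kcal/mol; this step is itself among the 40 steps counted.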